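Which bonds does the step `FC(F)(F)[C:5]#[N+:7][O-:8].C/[N:9]=[CH:1]/CC(F)F>>C[N:9]1[C:5](C(F)(F)F)=[N:7][O:8][C@@H:1]1CC(F)F` make and change, and what stands at its reacting atoms?

A trifluoromethyl group sits on C5 of `[O-:8][N+:7]#[C:5]C(F)(F)F`; C5 is joined to N7 by a triple bond, and N7 carries O8. In `C/[N:9]=[CH:1]/CC(F)F`, a methyl group sits on N9, while C1 carries one hydrogen and a methylene that leads on to a difluoromethyl group; N9 and C1 are joined by a double bond. As drawn, from left to right, this step is a 1,3-dipolar cycloaddition of a nitrile oxide to an imine.

The three-atom unit of the nitrile oxide runs over C5, N7 and O8, with a formal positive charge on N7 and a formal negative charge on O8. The imine contributes N9 and C1. The product `C[N:9]1[C:5](C(F)(F)F)=[N:7][O:8][C@@H:1]1CC(F)F` is one neutral molecule with a five-membered ring of C1, N9, C5, N7 and O8. Two bonds form: the new bond C5-N9 joins the nitrile oxide carbon to the imine nitrogen, and the new bond O8-C1 joins the oxygen to the imine carbon. No drawn bond breaks. C5-N7 drops to a double bond, and N9-C1 drops to a single bond. N9 now bears three carbons. C1 is a stereocentre, drawn with one configuration, and bears oxygen, nitrogen, hydrogen and the side chain.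

By reaction energy is meant the difference between the separate, relaxed molecules of the two sides; the geometries come from B3LYP-D3(BJ)/def2-SVP and stay the same at both levels; electronic energies in the gas phase are used throughout. This step's reaction energy is -45.8 kcal/mol at B3LYP-D3(BJ)/def2-SVP and -50.6 kcal/mol at ωB97M-V/def2-TZVP; the shift is -4.8 kcal/mol. For this class (77 counted steps), the same change of level shifts the reaction energy by -4.8 kcal/mol in the median, by -6.4 kcal/mol to -3.9 kcal/mol in eight of ten; among those counted, this step lies inside that span. For a further step in this class, take 4.8 kcal/mol off the value at B3LYP-D3(BJ)/def2-SVP, and the result estimates that step's reaction energy at ωB97M-V/def2-TZVP, allowing 1.6 kcal/mol (how far that span reaches from its median); what the margin covers is the shift's spread among the counted steps, not the error of either level. On this step -45.8 kcal/mol less 4.8 kcal/mol gives -50.6 kcal/mol, which is the value computed at ωB97M-V/def2-TZVP to the tenth; if the 4.8 kcal/mol is left out, the gap comes to 4.8 kcal/mol.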